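A: Take the bonds in `[OH+]=C([CH:5]=[CH2:3])/[CH:8]=[CH:4]/c1ccoc1>>OC1=[CH:8][C@H:4](c2ccoc2)[CH2:3][CH+:5]1`: C3-C4 forms, and no bond is drawn as breaking. C3-C5 drops to a single bond, and so do C8-C4 and the protonated C=O, while the bond from the carbonyl carbon to C8 rises to a double bond.

B: What else can we read off the two ends?

A: The furyl group stands on C4. The positive charge is drawn on the oxygen in the reactant and on C5 in the product. The product carries a five-membered carbon ring.

A: As drawn, from left to right, this step is a Nazarov cyclisation.

B: How high is the climb, then, and which number deserves the name barrier? Does the answer move with the kind of energy, the level or the medium?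

A: For the energies, what follows is electronic energy at ωB97M-V/def2-TZVP on geometries from B3LYP-D3(BJ)/def2-SVP in the gas phase wherever nothing else is named, with each barrier counted from the minimum at the reactant end of the path. The calculation gives a 23.0 kcal/mol barrier in electronic energy above the minimum at the reactant end of the path at ωB97M-V/def2-TZVP//B3LYP-D3(BJ)/def2-SVP in the gas phase.

B: Now add the other terms one at a time. What comes with zero-point energy?

A: That step takes us to a 22.1 kcal/mol barrier in electronic energy with zero-point energy above the minimum at the reactant end of the path at ωB97M-V/def2-TZVP//B3LYP-D3(BJ)/def2-SVP in the gas phase.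

B: And enthalpy?

A: The enthalpy of activation is the difference in enthalpy between the saddle point and the reactant minimum. Here we have a 21.5 kcal/mol barrier in enthalpy above the minimum at the reactant end of the path at ωB97M-V/def2-TZVP//B3LYP-D3(BJ)/def2-SVP in the gas phase.

B: Free energy?

A: The harmonic treatment yields a 23.0 kcal/mol barrier in free energy (harmonic, 1 atm) above the minimum at the reactant end of the path at ωB97M-V/def2-TZVP//B3LYP-D3(BJ)/def2-SVP in the gas phase.

B: And the low modes?

A: Treated after Grimme, they yield a 22.8 kcal/mol barrier in free energy (low modes after Grimme, 1 atm) above the minimum at the reactant end of the path at ωB97M-V/def2-TZVP//B3LYP-D3(BJ)/def2-SVP in the gas phase.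

B: The standard state is still open.

A: Moved to the other standard state, the harmonic treatment yields a 23.0 kcal/mol barrier in free energy (harmonic, 1 M) above the minimum at the reactant end of the path at ωB97M-V/def2-TZVP//B3LYP-D3(BJ)/def2-SVP in the gas phase. The Grimme treatment then yields a 22.8 kcal/mol barrier in free energy (low modes after Grimme, 1 M) above the minimum at the reactant end of the path at ωB97M-V/def2-TZVP//B3LYP-D3(BJ)/def2-SVP in the gas phase.

B: Keep the geometries fixed and change the level. What comes out?

A: With the saddle point and the minima on both sides kept as optimised at B3LYP-D3(BJ)/def2-SVP, the barrier in electronic energy above the minimum at the reactant end of the path in the gas phase comes to 25.6 kcal/mol at B3LYP-D3(BJ)/def2-SVP, 26.4 kcal/mol at B3LYP-D3(BJ)/def2-TZVP, 21.5 kcal/mol at PBE0-D3(BJ)/def2-SVP, 23.1 kcal/mol at ωB97X-D/6-311+G(d,p) and 23.0 kcal/mol at ωB97M-V/def2-TZVP.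

B: And each one against the level of the geometry?

A: Set against B3LYP-D3(BJ)/def2-SVP, B3LYP-D3(BJ)/def2-TZVP//B3LYP-D3(BJ)/def2-SVP moves the barrier, counted from the minimum at the reactant end of the path, by 0.8 kcal/mol, which counts as about the same, both in electronic energy in the gas phase. Set against B3LYP-D3(BJ)/def2-SVP, PBE0-D3(BJ)/def2-SVP//B3LYP-D3(BJ)/def2-SVP lowers the barrier, counted from the minimum at the reactant end of the path, by 4.1 kcal/mol, both in electronic energy in the gas phase. Set against B3LYP-D3(BJ)/def2-SVP, ωB97X-D/6-311+G(d,p)//B3LYP-D3(BJ)/def2-SVP lowers the barrier, counted from the minimum at the reactant end of the path, by 2.5 kcal/mol, both in electronic energy in the gas phase.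

B: What about the medium?

A: Going from the gas phase to a conductor-like polarizable continuum model of toluene at B3LYP-D3(BJ)/def2-SVP, in electronic energy, lowers the barrier, counted from the minimum at the reactant end of the path, by 1.4 kcal/mol. Going from the gas phase to the SMD (solvation model based on density) continuum model of toluene at B3LYP-D3(BJ)/def2-SVP, in electronic energy, lowers the barrier, counted from the minimum at the reactant end of the path, by 2.1 kcal/mol. Going from the gas phase to a conductor-like polarizable continuum model of acetonitrile at B3LYP-D3(BJ)/def2-SVP, in electronic energy, lowers the barrier, counted from the minimum at the reactant end of the path, by 2.4 kcal/mol. Going from the gas phase to the SMD (solvation model based on density) continuum model of acetonitrile at B3LYP-D3(BJ)/def2-SVP, in electronic energy, lowers the barrier, counted from the minimum at the reactant end of the path, by 3.5 kcal/mol.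

B: Where does the step lead?

A: The step has an 11.5 kcal/mol reaction energy in electronic energy between the minima at the two ends of the path at ωB97M-V/def2-TZVP//B3LYP-D3(BJ)/def2-SVP in the gas phase. It also shows a 16.5 kcal/mol reaction energy in electronic energy between the minima at the two ends of the path at B3LYP-D3(BJ)/def2-SVP in the gas phase.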